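`Cl[C:3]1=[CH:4]C[CH:2]=[CH:8]1.N#C[C:1]#[CH:6]`

Two new bonds have to be made, C4-C1 and C2-C6, and no bond breaks outright: `Cl[C:3]1=[CH:4]C[CH:2]=[CH:8]1.N#C[C:1]#[CH:6]>>N#C[C:1]1=[CH:6][C@H:2]2C[C@@H:4]1[C:3](Cl)=[CH:8]2`. One molecule is a cyclopentadiene with one chlorine. Its five-membered ring carries double bonds at C4-C3 and C8-C2, with the single bond C3-C8 between them and a methylene carbon linking C4 to C2. The reacting ends of this diene are C4 and C2, each with one hydrogen. The chlorine sits on C3, directly beside C4, and C8 carries a hydrogen. The other molecule is cyanoacetylene: C1 and C6 are its two alkyne carbons, C1 bears the cyano group and C6 a hydrogen. In the same step as the two new bonds, C4-C3 and C8-C2 drop to single bonds, C3-C8 rises to a double bond, and C1-C6 goes from triple to double. New in the product is a ring of six atoms: C4, C1, C6, C2, C8 and C3. C4 and C2 now each bear one hydrogen and three carbons, C1 bears C4 beside its cyano group, and C6 bears C2 beside its hydrogen. A card (the numbers of one class's reactions, counted together) of this reaction's class rests on 36 reactions that we have computed ourselves; each is, as drawn, a Diels-Alder reaction with an alkyne as the dienophile; all of them pair cyanoacetylene or dicyanoacetylene with a cyclopentadiene or a furan that bears one group, or with a 1,3-butadiene that bears one or two groups; each holds 10 to 11 non-hydrogen atoms in all. Energies are electronic energies at ωB97M-V/def2-TZVP//B3LYP-D3(BJ)/def2-SVP in the gas phase; a barrier counts from the separated molecules. The card's median barrier is 17.5 kcal/mol, and eight of ten of its barriers lie between 15.7 kcal/mol and 22.2 kcal/mol. On its own members, one left out at a time, the card's estimate errs by 2.0 kcal/mol on the mean and stays within two kcal/mol for 64% of them. The estimate for this reaction is 17.5 kcal/mol: the median of the members beside it. This reaction's own calculation finds a barrier of 16.8 kcal/mol. Held against the range that eight in ten of the card's barriers fill, this barrier lies inside it. By 0.7 kcal/mol the estimate is too high: a miss smaller than the card's mean error, 2.0 kcal/mol. For the two forming bonds the card keeps two counts: one of the shorter and one of the longer in each reaction; at the saddle point, eight of ten of the card's reactions show the shorter forming bond (C2-C6 here) at 1.97 Å to 2.21 Å; estimate 2.07 Å, calculation 2.11 Å; eight of ten of the card's reactions show the longer forming bond (C4-C1 here) at 2.37 Å to 2.76 Å; estimate 2.52 Å, calculation 2.43 Å.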